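Start with the ring as drawn. The hydrogen member is `C=[C:6]1[N:9]=[N:1][CH:8]=[C:2]1C`, a ring of five atoms with two nitrogens side by side, an exocyclic methylene group on C6 and a methyl group on C2. The methyl member, `C=[C:6]1[N:9]=[N:1][C:8](C)=[C:2]1C`, is the same ring with a methyl group on C8 where its partner bears a hydrogen. In both members C6-N9 breaks and the ring opens to a chain, `C=[C:6]=[C:2](C)[CH:8]=[N+:1]=[N-:9]` and `C=[C:6]=[C:2](C)[C:8](C)=[N+:1]=[N-:9]`, in which C6 is the middle carbon of an allene and C8 bears the diazo group. C8 is not an end of the breaking bond. It is joined to N1 on one side and to C2 on the other, and C2 carries its own methyl group.

The forecaster reasoned that C8 would take on some positive character as the ring opens. It reasoned that a methyl group there should feed electron density into that carbon on the way to the diazo compound. The forecaster thought that the same group would gain next to nothing in the closed ring. It also argued that the two neighbouring methyl groups should move apart as the ring opens. The forecaster expected both effects to be weak, and it expected the methyl member to have the lower barrier.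

A word on the energies: unless something else is named, an energy here is an electronic energy at ωB97M-V/def2-TZVP on geometries from B3LYP-D3(BJ)/def2-SVP in the gas phase, and a barrier is counted from the minimum at the reactant end of the path. On which member comes out where, the blind forecast that the methyl member would have the lower barrier does not hold: the barrier in electronic energy above the minimum at the reactant end of the path at ωB97M-V/def2-TZVP//B3LYP-D3(BJ)/def2-SVP in the gas phase for the methyl member, 53.5 kcal/mol, is higher than that for the hydrogen member, 50.8 kcal/mol. The blind forecast of 1.5 kcal/mol for the gap by which the methyl member would lie below the other, both barriers taken in electronic energy above the minimum at the reactant end of the path at ωB97M-V/def2-TZVP//B3LYP-D3(BJ)/def2-SVP in the gas phase, came out 4.2 kcal/mol too large. Set side by side, the barrier in electronic energy above the minimum at the reactant end of the path at ωB97M-V/def2-TZVP//B3LYP-D3(BJ)/def2-SVP in the gas phase of the methyl member lies 2.7 kcal/mol above that of the hydrogen member.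

Now the two transition states. For what is meant by bond order and charge, the bond orders are of Wiberg's kind, in the IAO basis and the charges are IAO charges, at B3LYP-D3(BJ)/def2-SVP. The bond to ask about is C6-N9, with the two atoms at its ends, and the calculation finds that the two members are about the same in the share of its change in bond order that C6-N9 has made, the charge on N9 and the charge on C6, all at the transition state. As for the place on the path, the transition state is late in both members. That leaves the end of the step, where the diazo carbon C8 carries the varied group: the reaction energy in electronic energy between the minima at the two ends of the path at ωB97M-V/def2-TZVP//B3LYP-D3(BJ)/def2-SVP in the gas phase for the hydrogen member, 29.8 kcal/mol, is lower than that for the methyl member, 34.6 kcal/mol. On the geometry's own level the hydrogen member shows a barrier of 44.3 kcal/mol in electronic energy above the minimum at the reactant end of the path at B3LYP-D3(BJ)/def2-SVP in the gas phase for the hydrogen member. The methyl member has a barrier of 47.0 kcal/mol in electronic energy above the minimum at the reactant end of the path at B3LYP-D3(BJ)/def2-SVP in the gas phase for the methyl member.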